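`Fc1cccc([N:6]=[N+:9]=[N-:4])c1.C[C:5](C)=[CH:2]CC#N`

Notes on this step, for when I come back to it. Reading the two partners as drawn: the azide nitrogen N6 is bonded to a benzene ring, and that ring carries a fluorine meta to the azide. N9 is the middle nitrogen, with the formal plus charge, and N4 is the terminal one, with the formal minus charge. On the alkene, C5 carries two methyl groups and no hydrogen, while C2 carries one hydrogen and a methylene group that leads on to the cyano group.

Written out, the step is `Fc1cccc([N:6]=[N+:9]=[N-:4])c1.C[C:5](C)=[CH:2]CC#N>>C[C:5]1(C)[N:6](c2cccc(F)c2)[N:9]=[N:4][C@@H:2]1CC#N`.

As drawn, from left to right, this step is a 1,3-dipolar cycloaddition of an azide to an alkene.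

Two bonds form, N6-C5 and N4-C2. So the nitrogen with the benzene ring ends up on the carbon with the two methyl groups, and the terminal nitrogen ends up on the carbon with the cyano-bearing chain. N6-N9 drops to a single bond, and C5-C2 drops to a single bond. At the saddle point the reacting atoms form a ring of five atoms. That saddle point and the minima on both sides were optimised at B3LYP-D3(BJ)/def2-SVP, and every other level here is a single point on those geometries.

What does the dispersion term do to the barrier of this step? What does moving to M06-2X/6-31G(d) do? And how high is the barrier at each level?

The setting, unless another is named: electronic energy, B3LYP-D3(BJ)/def2-SVP, the gas phase, with a barrier measured from the separated molecules.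

Shifts come first in these notes. For the dispersion term, at B3LYP-D3(BJ)/def2-SVP, in electronic energy, the D3(BJ) dispersion term lowers the barrier, counted from the separated molecules, by 12.2 kcal/mol. For the other functional and basis set, going from B3LYP-D3(BJ)/def2-SVP to M06-2X/6-31G(d)//B3LYP-D3(BJ)/def2-SVP, in electronic energy in the gas phase, raises the barrier, counted from the separated molecules, by 3.8 kcal/mol.

As for the height of the saddle point itself, on the geometries optimised at B3LYP-D3(BJ)/def2-SVP, the saddle point's and those of the minima on both sides, the barrier in electronic energy above the separated molecules in the gas phase comes to 11.2 kcal/mol at B3LYP-D3(BJ)/def2-SVP, 23.4 kcal/mol at B3LYP/def2-SVP and 15.0 kcal/mol at M06-2X/6-31G(d).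

Now the two ends of the step, with the saddle point left aside. The calculation gives this cycloaddition a reaction energy that comes to -27.5 kcal/mol between the separate, relaxed molecules of the two sides, in electronic energy at B3LYP-D3(BJ)/def2-SVP in the gas phase. Next comes a reaction energy that comes to -16.7 kcal/mol between the separate, relaxed molecules of the two sides, in electronic energy at B3LYP/def2-SVP//B3LYP-D3(BJ)/def2-SVP in the gas phase. Last comes a reaction energy that comes to -34.6 kcal/mol between the separate, relaxed molecules of the two sides, in electronic energy at M06-2X/6-31G(d)//B3LYP-D3(BJ)/def2-SVP in the gas phase.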